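`O=[C:3]=[CH2:1].c1csc([C:4]#[CH:6])c1`

Question: when the group on C4 of a terminal alkyne is varied in its addition to ketene, which other quantity changes along with the barrier?

The answer starts at the reacting atoms as drawn. Two of them belong to ketene, `[CH2:1]=[C:3]=O`: C3 is double-bonded to oxygen, and C1 carries two hydrogens. The other two belong to the alkyne: C6 carries one hydrogen, and C4 carries the group that varies. The five alkynes are `[CH:6]#[C:4]c1cccs1`, `[CH:6]#[C:4]C#N`, `[CH:6]#[C:4]COC`, `[CH:6]#[C:4]c1ccco1` and `[CH:6]#[C:4][Si](C)(C)C`. C1, C3 and C6 carry the same atoms in all five members, and the only difference lies in what stands on C4.

The reaction as drawn for the 2-thienyl member is `O=[C:3]=[CH2:1].c1csc([C:4]#[CH:6])c1>>O=[C:3]1[CH2:1][CH:6]=[C:4]1c1cccs1`. The other four members run the same way, each with its own group on C4. Two bonds form, C1-C6 and C3-C4. C1-C3 drops to a single bond, and C4-C6 is drawn as a double bond in the product. The drawn product, `O=C1CC=C1c1cccs1`, is a four-membered carbon ring bearing a ketone oxygen.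

The members can be sorted by the atom that stands directly on C4. Four members put a carbon there, and one puts silicon. The 2-thienyl and 2-furyl groups join C4 through a ring carbon next to the ring's sulfur or oxygen. Both of these groups are five-membered rings. The cyano group joins C4 through a carbon that is triple-bonded to nitrogen. The methoxymethyl group puts a methylene carbon on C4, with the ether oxygen one atom further out. In the trimethylsilyl group, silicon stands directly on C4 and carries three methyl groups.

From the structures the forecaster reasoned that C3 would be the electrophilic site and would bond to C4. The forecaster argued that a group enriching the triple bond should lower the barrier and that a group withdrawing electrons should raise it. It reasoned that the 2-furyl and 2-thienyl groups would act as conjugated donors. The forecaster expected that the 2-furyl group would give the lowest barrier and that the 2-thienyl group would sit a little above it. It thought that furan should be the stronger donor. The forecaster judged that the trimethylsilyl group would come third as a weak donor. The forecaster expected that the methoxymethyl group would come fourth because a saturated carbon should insulate it. The forecaster argued that the cyano group would have the highest barrier because it should deplete the triple bond.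

Unless something else is named, an energy here is an electronic energy at ωB97M-V/def2-TZVP on geometries from B3LYP-D3(BJ)/def2-SVP in the gas phase, and a barrier is counted from the separated molecules. The blind forecast that the barriers would rise in the order the 2-furyl member, the 2-thienyl member, the trimethylsilyl member, the methoxymethyl member and the cyano member does not hold: in rising order of the barrier in electronic energy above the separated molecules at ωB97M-V/def2-TZVP//B3LYP-D3(BJ)/def2-SVP in the gas phase: the trimethylsilyl member, 29.9 kcal/mol, and the methoxymethyl member, 30.1 kcal/mol, about the same; the 2-furyl member, 31.2 kcal/mol, and the 2-thienyl member, 31.6 kcal/mol, about the same; the cyano member, 34.8 kcal/mol. Across the members the calculation finds a range of 4.9 kcal/mol between the lowest and the highest value of the barrier in electronic energy above the separated molecules at ωB97M-V/def2-TZVP//B3LYP-D3(BJ)/def2-SVP in the gas phase in the series.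

Which other quantity changes from member to member with the barrier? The reaction energy is the first candidate. For the whole reaction, in rising order of the reaction energy in electronic energy between the separate, relaxed molecules of the two sides at ωB97M-V/def2-TZVP//B3LYP-D3(BJ)/def2-SVP in the gas phase: the 2-furyl member, -41.1 kcal/mol; the 2-thienyl member, -39.8 kcal/mol, and the methoxymethyl member, -39.3 kcal/mol, and the cyano member, -38.9 kcal/mol, about the same; the trimethylsilyl member, -31.4 kcal/mol. Does the reaction energy go along with the barrier here?

Among the five members, in four of the five pairs that differ in both, the lower barrier in electronic energy above the separated molecules at ωB97M-V/def2-TZVP//B3LYP-D3(BJ)/def2-SVP in the gas phase goes with the higher reaction energy between the separate, relaxed molecules of the two sides, in the other one with the lower; in three further pairs the barrier differs though the reaction energy does not.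

By bond order is meant the Wiberg bond order in the IAO basis, at B3LYP-D3(BJ)/def2-SVP. The next quantity is the state of the two forming bonds at the saddle point. Taking those two bonds as a pair, in rising order of the synchronicity at the transition state: the 2-furyl member, 0.65, and the methoxymethyl member, 0.65, and the 2-thienyl member, 0.66, and the trimethylsilyl member, 0.67, about the same; the cyano member, 0.92. The cyano member is the one to read closely. The transition state of the cyano member is early, and on average the two forming bonds stand at 34% of their change in bond order at the transition state of the cyano member. There, C1-C6 has covered 37% of the way to its product bond order, and C3-C4 has covered 31% of the way to its product bond order.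

The trimethylsilyl member is the next to read: the transition state of the trimethylsilyl member is central, and on average the two forming bonds stand at 47% of their change in bond order at the transition state of the trimethylsilyl member. At the transition state of the trimethylsilyl member, C1-C6 is less advanced than C3-C4. In numbers, C3-C4 has covered 63% of the way to its product bond order at the transition state of the trimethylsilyl member, and C1-C6 has covered 32% of the way to its product bond order.

The ether-bearing alkyne gives a further case. The transition state of the methoxymethyl member is central, and at the transition state of the methoxymethyl member, C3-C4 is further along than C1-C6. Here C3-C4 has covered 61% of the way to its product bond order at the transition state of the methoxymethyl member, and C1-C6 has covered 29% of the way to its product bond order.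

The two ring members remain. The transition state of the 2-furyl member is central, and C3-C4 has covered 57% of the way to its product bond order at the transition state of the 2-furyl member. The transition state of the 2-thienyl member is central, and C3-C4 has covered 57% of the way to its product bond order at the transition state of the 2-thienyl member.

Does the progress of C3-C4 go along with the barrier here?

Among the five members, in every pair that differs in both, the lower barrier in electronic energy above the separated molecules at ωB97M-V/def2-TZVP//B3LYP-D3(BJ)/def2-SVP in the gas phase goes with the larger share of its change in bond order that C3-C4 has made at the transition state; in two further pairs the barrier differs though that share does not.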